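The question is how the step `C1CC([C:1](=[O:2])[CH2:3][SiH3:4])C1>>C1CC([C:1]([O:2][SiH3:4])=[CH2:3])C1` runs from one end to the other, and how high its barrier is.

C1 carries the carbonyl oxygen O2, the cyclobutyl group and the methylene carbon C3, and C3 bears the silyl group whose silicon is Si4. In the drawn product Si4 is bonded to O2 and C3 is a methylene end. So Si4-O2 forms and Si4-C3 breaks, while C3-C1 rises to a double bond and C1-O2 drops to a single bond. As drawn, from left to right, this step is a 1,3-shift of a silyl group from carbon to oxygen.

From the structures one would expect O2 to offer a lone pair to Si4 and begin the new bond while Si4-C3 is still largely intact. The forecaster reasoned that silicon tolerates an expanded coordination sphere. The forecaster pictured Si4 bridging C3 and O2 at the transition state. Si4-C3 should then lengthen and break as C3-C1 gains double-bond character. The forecaster argued that the strength of a silicon-oxygen bond over a silicon-carbon bond should favour the product. That gain should pull the transition state toward the reactant side. The tight bridge and the bond to be broken should pull the other way, and the forecaster judged that the transition state would be central. It guessed a value for the barrier from that same bridged arrangement. The forecaster concluded that one transition state should carry the shift, with a single continuous stage and no hidden intermediate.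

Now the path: what follows is electronic energy at B3LYP-D3(BJ)/def2-SVP in the gas phase, with each barrier counted from the minimum at the reactant end of the path, wherever nothing else is named. The charges are IAO charges and the bond orders are of Wiberg's kind, in the IAO basis. Si4 is the atom to look at on the climb, between O2 and C3: once 24% of the stretch of the path in which the bonds change lies behind, the electronic energy at B3LYP-D3(BJ)/def2-SVP in the gas phase has come to 14.3 kcal/mol above the minimum at the reactant end of the path; Si4-O2 measures 2.25 Å (bond order 0.15), Si4-C3 measures 1.97 Å (0.82).

Where does the transition state lie? 61% of the stretch of the path in which the bonds change lies before the transition state. The climb to it amounts to a barrier of 26.5 kcal/mol in electronic energy above the minimum at the reactant end of the path at ωB97M-V/def2-TZVP//B3LYP-D3(BJ)/def2-SVP in the gas phase. Beside it stands a barrier of 30.6 kcal/mol in electronic energy above the minimum at the reactant end of the path at B3LYP-D3(BJ)/def2-SVP in the gas phase. The blind forecast of 30.0 kcal/mol for the barrier in electronic energy above the minimum at the reactant end of the path at B3LYP-D3(BJ)/def2-SVP in the gas phase was 0.6 kcal/mol too low, which counts as a hit. The blind forecast that the transition state would be central holds: at the transition state the two forming and breaking bonds stand, on average, at 55% of their change in bond order; under 40% counts as early and over 60% as late, so it is central; the per cent of the stretch measures something else, the place on the way.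

In the calculation, Si4-O2 is half changed at 57% of the stretch of the path in which the bonds change, and Si4-C3 is half changed at 59% of that stretch. As for the sequence, the blind forecast that Si4-O2 would change before Si4-C3 along the path stays open: the calculation does not settle it.

Past the saddle point, Si4 is again the atom to look at: once 74% of the stretch of the path in which the bonds change lies behind, the electronic energy at B3LYP-D3(BJ)/def2-SVP in the gas phase has come to 26.5 kcal/mol above the minimum at the reactant end of the path; Si4-O2 measures 1.84 Å (bond order 0.60), Si4-C3 measures 2.38 Å (0.21). The path goes on beyond the point at 74% of that stretch: the energy there is still 33.1 kcal/mol above the minimum at the product end of the path. The calculation gives a reaction energy of -6.6 kcal/mol in electronic energy between the minima at the two ends of the path at B3LYP-D3(BJ)/def2-SVP in the gas phase.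

How many stages does the path have? The blind forecast that the path would run in one stage holds: the path has a single stage.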